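The methoxycarbonyl member is drawn as `COC(=O)[C:5]1=[C:2](C)[CH2:7][S:1](=O)(=O)[CH2:3]1>>COC(=O)[C:5]([C:2](C)=[CH2:7])=[CH2:3].O=[S:1]=O`, and the propyl member as `CCC[C:5]1=[C:2](C)[CH2:7][S:1](=O)(=O)[CH2:3]1>>CCC[C:5]([C:2](C)=[CH2:7])=[CH2:3].O=[S:1]=O`.

The two reactions shown share their class: either one, taken from left to right as drawn, is a cheletropic loss of sulfur dioxide from a 3-sulfolene to a diene.

The single change between the two structures is the group on C5: a methoxycarbonyl group in the methoxycarbonyl member, a propyl group in the propyl member. On the left-hand side of each reaction stands one molecule, a five-membered ring that holds a sulfur atom bearing two oxygens. Around that ring the atoms run S1, C7, C2, C5, C3 and back to S1, with a double bond between C2 and C5. On the right-hand side stand two molecules: sulfur dioxide, which holds S1, and an open-chain diene, which holds the carbon chain C7, C2, C5, C3. The bonds C7-S1 and C3-S1 break. C7-C2 and C5-C3 each rise to a double bond, and C2-C5 drops to a single bond. The varied group sits directly on C5 on both sides, and so on an atom whose bonds change. On the left-hand side C5 is one atom away from S1, with C3 between them. On the right-hand side C5 is the inner diene carbon that carries the double bond to C3.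

Two reaction energies within 1.0 kcal/mol of each other are too close to call; otherwise the more negative one is named as the lower; reactants and products keep the structures optimised at B3LYP-D3(BJ)/def2-SVP, at whichever level their energy is computed; for both members the reaction energy is taken between the separate, relaxed molecules of the two sides, right-hand side less left-hand side; the reaction energies compared are electronic ones, for the gas phase.

At B3LYP/def2-SVP the methoxycarbonyl member shows a reaction energy of 6.3 kcal/mol, the propyl member one of 4.3 kcal/mol; the difference comes to 2.0 kcal/mol, and the lower value belongs to the propyl member.

Taken at B3LYP-D3(BJ)/def2-SVP, the reaction energy is 12.8 kcal/mol in the methoxycarbonyl member's case and 11.6 kcal/mol in the propyl member's; the propyl member's reaction energy is the lower of the two, by 1.2 kcal/mol.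

The difference, the propyl member's reaction energy less the methoxycarbonyl member's, is itself a reaction energy: that of a formal exchange, the propyl member's reaction run forwards and the methoxycarbonyl member's run backwards.

On going from B3LYP/def2-SVP to B3LYP-D3(BJ)/def2-SVP the reaction energy of the methoxycarbonyl member shifts by +6.5 kcal/mol, the one of the propyl member by +7.3 kcal/mol; with its sign, the difference is -2.0 kcal/mol before and -1.2 kcal/mol after the change, 0.8 kcal/mol apart.

For this class the count runs over 438 pairs, which draw on 294 reactions: the median shift of a reaction energy is 7.8 kcal/mol in size, the median change of a difference 0.4 kcal/mol; eight in ten differences change by 1.1 kcal/mol or less; a lower member can be named at B3LYP/def2-SVP in 334 pairs: at B3LYP-D3(BJ)/def2-SVP the same member is lower in 312, the other in none, and the call is too close in 22; this pair was itself counted for the class.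

In the case of one more pair from this class, carry the difference at B3LYP/def2-SVP over unchanged; eight times out of ten the difference at B3LYP-D3(BJ)/def2-SVP lies within 1.1 kcal/mol of that; in 312 of the 334 ranked pairs the lower member stays the same; a difference changes by 0.4 kcal/mol in the median, a reaction energy on its own shifts by 7.8 kcal/mol: at least twice as much; whether either level is right in itself, these counts do not say.

For this pair the rule is off by 0.8 kcal/mol, a miss within the 1.1 kcal/mol that covers eight pairs in ten; at B3LYP/def2-SVP as at B3LYP-D3(BJ)/def2-SVP, the lower reaction energy belongs to the propyl member.

How often such an estimate holds was counted on some computed cases of the class; for further cases it may hold less often.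

On the same geometries the more reliable ωB97M-V/def2-TZVP gives reaction energies of +21.9 kcal/mol for the methoxycarbonyl member and +19.9 kcal/mol for the propyl member.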